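What can be read off the drawings before any energy is asked for? The dipole `[CH:9]#[N+:5][NH-:1]` is three atoms long: C9 carries one hydrogen, N5 sits in the middle with the positive formal charge, and N1 carries one hydrogen and the negative formal charge. Its partner `CC(=O)O[C:7]1=[CH:8]CCC1` is a five-membered carbon ring with one double bond, C7-C8. C7 bears the oxygen of an acetoxy group, while C8 bears only a hydrogen. In the product `CC(=O)O[C@@:7]12[CH:9]=[N:5][NH:1][C@@H:8]1CCC2` C9-C7 forms and N1-C8 forms, so a second five-membered ring is fused onto the carbocycle, and C7 ends up with four non-hydrogen neighbours.

How high should the climb be? The forecaster reasoned that the acetoxy group makes C8 the more nucleophilic alkene carbon, and that the carbon end of the dipole would pair more naturally with C8 than with C7. It thought that the orientation asked about would pay a penalty in orbital matching and in space around C7. The forecaster judged the dipole very reactive, so it expected a barrier somewhat above that of an unsubstituted alkene. For the reaction energy the forecaster argued that trading pi bonding for two sigma bonds should release much energy, and that the quaternary centre would trim this slightly.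

Which barrier is meant has to be fixed before any value is quoted: barriers are counted from the separated molecules; unless something else is named they are given in electronic energy, in the gas phase, at ωB97M-V/def2-TZVP//B3LYP-D3(BJ)/def2-SVP. On those terms the saddle point stands for an 8.2 kcal/mol barrier in electronic energy above the separated molecules at ωB97M-V/def2-TZVP//B3LYP-D3(BJ)/def2-SVP in the gas phase. Concerning the height of that climb, the blind forecast of 13.0 kcal/mol for the barrier in electronic energy above the separated molecules at ωB97M-V/def2-TZVP//B3LYP-D3(BJ)/def2-SVP in the gas phase was 4.8 kcal/mol too high. The blind forecast of -47.0 kcal/mol for the reaction energy in electronic energy between the separate, relaxed molecules of the two sides at ωB97M-V/def2-TZVP//B3LYP-D3(BJ)/def2-SVP in the gas phase was 24.1 kcal/mol too high.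

What does the bare electronic energy leave out? Zero-point energy is the vibrational energy that a molecule keeps even in its lowest vibrational state. For this step, going from electronic energy to electronic energy with zero-point energy at B3LYP-D3(BJ)/def2-SVP in the gas phase raises the barrier, counted from the separated molecules, by 1.4 kcal/mol. One kind further on, going from electronic energy to enthalpy at B3LYP-D3(BJ)/def2-SVP in the gas phase moves the barrier, counted from the separated molecules, by 0.6 kcal/mol, which counts as about the same. With the thermal and entropic terms included, going from electronic energy to free energy (harmonic, 1 atm) at B3LYP-D3(BJ)/def2-SVP in the gas phase raises the barrier, counted from the separated molecules, by 13.7 kcal/mol. Does the treatment of the low modes matter? In the calculation, going from electronic energy to free energy (low modes after Grimme, 1 atm) at B3LYP-D3(BJ)/def2-SVP in the gas phase raises the barrier, counted from the separated molecules, by 13.8 kcal/mol. With the standard state changed as well, the same saddle point corresponds to a 20.1 kcal/mol barrier in free energy (low modes after Grimme, 1 M) above the separated molecules at ωB97M-V/def2-TZVP//B3LYP-D3(BJ)/def2-SVP in the gas phase.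

What do other levels say of the same geometries? Side by side, with the saddle point and the minima on both sides kept as optimised at B3LYP-D3(BJ)/def2-SVP, the barrier in electronic energy above the separated molecules in the gas phase comes to 4.8 kcal/mol at B3LYP-D3(BJ)/def2-SVP, 7.9 kcal/mol at B3LYP-D3(BJ)/def2-TZVP, 6.6 kcal/mol at M06-2X/6-311+G(d,p) and 8.2 kcal/mol at ωB97M-V/def2-TZVP. And a surrounding medium? For the polar case, going from the gas phase to the SMD (solvation model based on density) continuum model of acetonitrile at B3LYP-D3(BJ)/def2-SVP, in electronic energy, raises the barrier, counted from the separated molecules, by 2.4 kcal/mol. For the other medium, going from the gas phase to the SMD (solvation model based on density) continuum model of toluene at B3LYP-D3(BJ)/def2-SVP, in electronic energy, raises the barrier, counted from the separated molecules, by 1.1 kcal/mol.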